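All right, let us get the drawing on the board and look at what sits where, before any energy comes in. Here is the phenyl member as a whole: `c1ccc([N+:5](=[CH2:9])[O-:3])cc1.C[C:7]#[C:8]C>>C[C:7]1=[C:8](C)[O:3][N:5](c2ccccc2)[CH2:9]1`. On the left stands a three-atom unit: a methylene end C9, double-bonded to a positively charged N5, and N5 single-bonded to a negatively charged O3. C9 carries two hydrogens, and O3 carries nothing further. On the right stands the alkyne, with one methyl group on C7 and one on C8, so the two ends of the triple bond are alike as drawn.

Now the bonds. Two new bonds form in the same step, C9-C7 and O3-C8. C9-N5 drops to a single bond. C7-C8 is drawn triple in the alkyne and double in the product. What we end up with is `C[C:7]1=[C:8](C)[O:3][N:5](c2ccccc2)[CH2:9]1`, a neutral ring of five atoms running O3, N5, C9, C7, C8. At the transition state the reacting atoms likewise form a ring of five atoms, and that holds in all four members.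

So what changes from member to member? The alkyne stays as it is, and so do C9 and O3. The one position that varies is the group on N5. N5 forms no new bond of its own. It is the middle atom of the three-atom unit, so the atom through which the group attaches stands two bonds from C9 and two bonds from O3.

We can sort the four by that attachment atom. In the phenyl member `[CH2:9]=[N+:5]([O-:3])c1ccccc1` and the cyclopropyl member `[CH2:9]=[N+:5]([O-:3])C1CC1`, a ring carbon is bonded straight to N5, from a six-membered ring in the one and a three-membered ring in the other. In the allyl member `C=CC[N+:5](=[CH2:9])[O-:3]` and the (methoxycarbonyl)methyl member `[CH2:9]=[N+:5]([O-:3])CC(=O)OC`, a methylene is bonded to N5. One atom further out, the allyl member has a carbon of a carbon-carbon double bond, and the (methoxycarbonyl)methyl member has the ester carbon.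

What might these groups do to the climb? A forecaster went through them from the structures alone. The forecaster reasoned that the group on N5 would act through its electronic effect on the dipole and through its stabilisation of the starting molecule. The forecaster reasoned that the phenyl group would conjugate with the dipole and would lose part of that as N5 pyramidalised, so phenyl should pay the largest distortion penalty and sit highest. The forecaster judged that the allyl group would act as a neutral reference and should lie in the middle. The forecaster argued that the (methoxycarbonyl)methyl group would withdraw inductively through its methylene and should come in below allyl. The forecaster expected that the cyclopropyl group would donate into N5 through its ring bonds and would make the dipole a better nucleophile toward the alkyne. The forecaster concluded that the barriers would rise in the order cyclopropyl, (methoxycarbonyl)methyl, allyl, phenyl.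

Now the barriers. One convention belongs in the corner of the board: unless something else is named, barriers are counted from the separated molecules and given in electronic energy, in the gas phase, at ωB97M-V/def2-TZVP//B3LYP-D3(BJ)/def2-SVP. The blind forecast that the barriers would rise in the order the cyclopropyl member, the (methoxycarbonyl)methyl member, the allyl member and the phenyl member does not hold: in rising order of the barrier in electronic energy above the separated molecules at ωB97M-V/def2-TZVP//B3LYP-D3(BJ)/def2-SVP in the gas phase: the (methoxycarbonyl)methyl member, 12.2 kcal/mol, and the phenyl member, 12.5 kcal/mol, about the same; the allyl member, 14.8 kcal/mol; the cyclopropyl member, 16.4 kcal/mol. The board now carries a range of 4.2 kcal/mol between the lowest and the highest value of the barrier in electronic energy above the separated molecules at ωB97M-V/def2-TZVP//B3LYP-D3(BJ)/def2-SVP in the gas phase in the series. Beside it goes a range of 5.1 kcal/mol between the lowest and the highest value of the barrier in electronic energy above the separated molecules at B3LYP-D3(BJ)/def2-SVP in the gas phase in the series.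

Let us turn to the saddle point and take the two forming bonds one at a time. We start with the carbon end: in rising order of the length of C9-C7 at the transition state: the cyclopropyl member, 2.13 Å; the allyl member, 2.17 Å, and the (methoxycarbonyl)methyl member, 2.18 Å, and the phenyl member, 2.18 Å, about the same. Then the oxygen end: in rising order of the length of O3-C8 at the transition state: the allyl member, 2.18 Å, and the cyclopropyl member, 2.18 Å, and the (methoxycarbonyl)methyl member, 2.19 Å, about the same; the phenyl member, 2.23 Å.

How far have those bonds come in terms of bond order? A second note goes in the corner: the bond orders are of Wiberg's kind, in the IAO basis, at B3LYP-D3(BJ)/def2-SVP. The transition state is early in all four members. For the two members with a ring carbon on N5, the two forming bonds have made 29% of their change in bond order on average at the transition state of the phenyl member, and the two forming bonds have made 32% of their change in bond order on average at the transition state of the cyclopropyl member. For the two with a methylene on N5, the two forming bonds have made 31% of their change in bond order on average at the transition state of the allyl member, and the two forming bonds have made 30% of their change in bond order on average at the transition state of the (methoxycarbonyl)methyl member.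

How evenly do the two bonds change? The calculation finds a synchronicity of 0.85 at the transition state of the phenyl member and a synchronicity of 0.85 at the transition state of the cyclopropyl member. The other pair carries a synchronicity of 0.88 at the transition state of the allyl member and a synchronicity of 0.88 at the transition state of the (methoxycarbonyl)methyl member.

One quantity remains on our list, the energy of the whole reaction, from the separate molecules to the closed ring. In rising order of the reaction energy in electronic energy between the separate, relaxed molecules of the two sides at ωB97M-V/def2-TZVP//B3LYP-D3(BJ)/def2-SVP in the gas phase: the (methoxycarbonyl)methyl member, -53.5 kcal/mol, and the phenyl member, -52.6 kcal/mol, about the same; the allyl member, -50.3 kcal/mol, and the cyclopropyl member, -49.9 kcal/mol, about the same. Does the reaction energy go along with the barrier here? Among the four members, in every pair that differs in both, the lower barrier in electronic energy above the separated molecules at ωB97M-V/def2-TZVP//B3LYP-D3(BJ)/def2-SVP in the gas phase goes with the lower reaction energy between the separate, relaxed molecules of the two sides; in one further pair the barrier differs though the reaction energy does not.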